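On seeing `C/[CH:6]=[CH:2]/[CH2:5][O:7]/[CH:3]=[CH:8]\Br`, the forecaster thought of one cyclic shift of electrons around six atoms. As drawn, an oxygen atom, O7, links two unsaturated fragments. On one side stands the chain C5, C2, C6, in which C6 carries a methyl group. On the other side stands the pair C3 and C8, in which C8 carries the bromine atom. In the product `C[C@H:6]([CH:2]=[CH2:5])[C@H:8](Br)[CH:3]=[O:7]` the bond C8-C6 forms and the bond O7-C5 breaks. In the drawn structures C3-O7 rises to a double bond and C8-C3 drops to a single bond. Likewise C5-C2 rises to a double bond and C2-C6 drops to a single bond. The oxygen atom ends as the oxygen of an aldehyde group. The reacting atoms close a ring of six atoms at the transition state, and the arrangement asked about is the boat.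

The forecaster reasoned that no intermediate would be involved. It expected the cleavage at oxygen to run somewhat further than the making of the carbon-carbon bond, since a strong carbonyl group would be built on that side. The methyl group and the bromine atom sit on the two ends of the forming bond, and the forecaster expected them to keep that bond long. The methyl group should also add something to the barrier, in the forecaster's view. The forecaster argued that the boat would suffer eclipsing between the two fragments that a chair would avoid, so that the barrier should lie clearly above that of a chair path. The breaking bond was expected to be already well stretched. The forecaster concluded that one bond would be about midway to broken and the other only partly made, so that the saddle point should lie roughly midway between the two sides.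

Geometry comes before energy. The forming bond is taken up at the saddle point, where the optimised structure has C8-C6 at 2.52 Å at the transition state, against C8-C6 at 1.55 Å at the product end of the path. For this distance, the blind forecast of 2.35 Å for C8-C6 at the transition state came out 0.17 Å too short. The bond from oxygen to the methylene carbon starts out as O7-C5 at 1.44 Å at the reactant end of the path, and the saddle point shows O7-C5 at 2.13 Å at the transition state. The forecast of 1.95 Å for O7-C5 came out 0.18 Å too short.

How far each bond has come is a matter of bond orders, and here charges are IAO charges and bond orders are Wiberg bond orders in the IAO basis, at B3LYP-D3(BJ)/def2-SVP. The saddle point appears with C8-C6 with a bond order of 0.26 at the transition state and O7-C5 with a bond order of 0.28. The other bonds of the ring are found as C3-O7 with a bond order of 1.49, C5-C2 with a bond order of 1.49 and C8-C3 with a bond order of 1.45, joined by C2-C6 with a bond order of 1.47. Expressed as progress, O7-C5 stands at 69% of its change in bond order, while C8-C6 stands at 27% of its change in bond order. Along the path O7-C5 changes before C8-C6, and the path runs in one stage. In the calculation, on average the two forming and breaking bonds stand at 48% of their change in bond order at the transition state. Concerning the place of the saddle point between the two sides, the blind forecast that the transition state would be central holds: the saddle point is central.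

The remaining question is how high the saddle point lies. For all energies, the level is ωB97M-V/def2-TZVP//B3LYP-D3(BJ)/def2-SVP in the gas phase and the energies are given in electronic energy, unless something else is named; a barrier is counted from the reactant at its lowest located minimum. The product side is reached with a reaction energy of -18.4 kcal/mol in electronic energy between the separate, relaxed molecules of the two sides at ωB97M-V/def2-TZVP//B3LYP-D3(BJ)/def2-SVP in the gas phase. The climb through the boat comes out as a barrier in electronic energy above the reactant at its lowest located minimum at ωB97M-V/def2-TZVP//B3LYP-D3(BJ)/def2-SVP in the gas phase that comes to 35.0 kcal/mol. As to this height, the blind forecast of 36.5 kcal/mol for the barrier in electronic energy above the reactant at its lowest located minimum at ωB97M-V/def2-TZVP//B3LYP-D3(BJ)/def2-SVP in the gas phase came out 1.5 kcal/mol too high, which counts as a hit.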